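Which bonds change, and between which named atoms, in the step `CC(C)(C)[CH2:1][CH2:5][O:2][CH:7]=[O:9]>>CC(C)(C)[CH:1]=[CH2:5].[O:2]=[CH:7][OH:9]`? C1 is a methylene carbon that carries a tert-butyl group on one side and C5 on the other, and H1 is one of its two hydrogens. C5 is the neighbouring methylene carbon, bonded to C1 and to the ester oxygen O2, and it bears two hydrogens of its own. O2 links C5 to C7, the formyl carbon, which bears one hydrogen and the carbonyl oxygen O9. The reactant `CC(C)(C)[CH2:1][CH2:5][O:2][CH:7]=[O:9]` is a formate ester, and its alkyl part is a two-carbon chain that ends in the tert-butyl group. The step drawn here, read from left to right, is an ester pyrolysis (syn elimination of an acid from a carboxylic or carbonic ester). The reacting atoms are H1, C1, C5, O2, C7 and O9, and at the saddle point these atoms form a ring of six atoms. H1 changes partner: the H1-C1 bond breaks and the H1-O9 bond forms. The C5-O2 bond breaks in the same step, and this parts the alkyl fragment from the formyl fragment. C1-C5 rises to a double bond. O2-C7 rises to a double bond, and C7-O9 drops to a single bond. What is new in the alkene `[CH2:5]=[CH:1]C(C)(C)C` is its double bond, with C1 bearing the tert-butyl group and one hydrogen and C5 bearing two hydrogens. What is new in formic acid `[O:2]=[CH:7][OH:9]` is the role of its two oxygens: O2, once the ester oxygen, is now the carbonyl oxygen on C7, and O9, once the carbonyl oxygen, is now the hydroxyl oxygen bearing the former H1. C7 keeps its own hydrogen, and the tert-butyl group stays on C1. B3LYP-D3(BJ)/def2-SVP for energies, geometries and harmonic frequencies alike, an ideal gas at 298.15 K and 1 atm; in this class one molecule passes through the saddle point, and barriers count from the reactant at its lowest located minimum. A Gibbs free energy of activation adds to the electronic barrier the changes in zero-point energy, thermal enthalpy and, times minus the temperature, entropy. 47.9 kcal/mol in electronic energy, 43.3 kcal/mol in free energy: a correction of -4.6 kcal/mol. Over 208 counted reactions of the class: a median of -4.8 kcal/mol, -5.8 kcal/mol to -3.8 kcal/mol for four in five; here it lies inside that range. For a further reaction of the class: its electronic barrier less 4.8 kcal/mol, margin 1.0 kcal/mol: enough in at least four of five counted reactions. Here: 43.1 kcal/mol with the median correction, 43.3 kcal/mol by the calculation: 0.2 kcal/mol apart, inside the margin.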